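`O[CH:6]1[NH:7][NH:3][CH2:5][CH:1]1O`

Two bonds have to go in this step: C6-C1 breaks and C5-N3 breaks. In the reactant `O[CH:6]1[NH:7][NH:3][CH2:5][CH:1]1O` these are two of the five bonds of a saturated ring built from C1, C5, N3, N7 and C6, with a hydroxyl group on C1 and another on C6. Cutting both bonds divides the ring into two fragments. One is `[H]/[N:3]=[NH+:7]/[CH-:6]O`, a three-atom chain N3, N7, C6 in which N3-N7 rises to a double bond, drawn with a positive formal charge on N7 and a negative one on C6. The other is `O[CH:1]=[CH2:5]`, in which C1-C5 rises to a double bond. The whole change is `O[CH:6]1[NH:7][NH:3][CH2:5][CH:1]1O>>[H]/[N:3]=[NH+:7]/[CH-:6]O.O[CH:1]=[CH2:5]`. At the saddle point the reacting atoms form a ring of five atoms.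

The saddle point and the minima on both sides of it were optimised at B3LYP-D3(BJ)/def2-SVP; every other level discussed below enters as a single point on those geometries. What is open is this: how high is the barrier to this fragmentation, and how does the number move when the level changes while the structures are kept? A convention is needed for the energies: what follows is electronic energy at B3LYP-D3(BJ)/def2-SVP in the gas phase wherever nothing else is named, with each barrier counted from the minimum at the reactant end of the path.

The shifts come before the barriers. For the level that keeps the basis set of the optimisation, the calculation gives this result: going from B3LYP-D3(BJ)/def2-SVP to B3LYP/def2-SVP//B3LYP-D3(BJ)/def2-SVP, in electronic energy in the gas phase, moves the barrier, counted from the minimum at the reactant end of the path, by 0.2 kcal/mol, which counts as about the same. For the remaining level, going from B3LYP-D3(BJ)/def2-SVP to M06-2X/def2-TZVP//B3LYP-D3(BJ)/def2-SVP, in electronic energy in the gas phase, raises the barrier, counted from the minimum at the reactant end of the path, by 8.3 kcal/mol.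

The barriers themselves are then given in the same order of levels: with the saddle point and the minima on both sides kept as optimised at B3LYP-D3(BJ)/def2-SVP, the barrier in electronic energy above the minimum at the reactant end of the path in the gas phase comes to 52.5 kcal/mol at B3LYP-D3(BJ)/def2-SVP, 52.7 kcal/mol at B3LYP/def2-SVP and 60.8 kcal/mol at M06-2X/def2-TZVP.

The energy separating the two ends of the path is a separate matter. At the geometry's own level the calculation gives a reaction energy in electronic energy between the minima at the two ends of the path at B3LYP-D3(BJ)/def2-SVP in the gas phase that comes to 29.1 kcal/mol. The second level yields a reaction energy in electronic energy between the minima at the two ends of the path at B3LYP/def2-SVP//B3LYP-D3(BJ)/def2-SVP in the gas phase that comes to 27.4 kcal/mol. The third level yields a reaction energy in electronic energy between the minima at the two ends of the path at M06-2X/def2-TZVP//B3LYP-D3(BJ)/def2-SVP in the gas phase that comes to 38.5 kcal/mol.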